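The question: what barrier does the step `c1(OC)ccc(-[c:4]2[n:8][c:6]([cH:9][cH:11][n:2]2)[O:7][CH2:3][CH:13]=[CH2:12])cc1C#N>>[C:4]1(c2ccc(c(c2)C#N)OC)[N:2]=[CH:11][C@@H:9]([CH2:12][CH:13]=[CH2:3])[C:6]([N:8]=1)=[O:7]` have, and how long are C12-C9 and C3-O7 at its transition state?

On seeing the structures, the forecaster thought of a concerted pericyclic shift of the allyl group from O7 to C9. It reasoned that the allyl unit would invert, with C3 and C12 swapping their roles. The forecaster reasoned that the product gives up the aromatic stabilisation of the pyrimidine ring, so the step should be clearly uphill. It argued that part of this loss should be felt at the transition state, which should raise the barrier.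

The forecaster thought that the ring nitrogens should make the pyrimidinyl oxide a better leaving fragment than a phenoxide, which could ease cleavage of C3-O7 slightly. It reasoned that C9 should be the most electron-rich ring carbon and a reasonable partner for C12. The forecaster judged the pyrimidine to be less aromatic than benzene, which should lower the barrier slightly. It assumed that the remote aryl group, with its methoxy and cyano substituents, should have little influence. From these points the forecaster guessed a value for the barrier.

For the transition state the forecaster pictured a somewhat dissociative structure with bond breaking well advanced. It reasoned that an uphill step should make the transition state late, and it expected the new bond to be fairly developed too. The forecaster guessed a length for C3-O7 and one for C12-C9 from this picture.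

The drawing shows the Claisen rearrangement of an allyl aryl ether.

The drawn structures can be read directly. The ring of N2, C11, C9, C6, N8 and C4 bears the substituted aryl group on C4 and the allyloxy group on C6. Between the two sides C3-O7 breaks and C12-C9 forms. In the same step C12-C13 drops to a single bond and C13-C3 turns into a double bond. In the product C9 bears a hydrogen and the allyl group, C6 carries O7 as a carbonyl, and C11 and N2 are doubly bonded, as are C4 and N8.

Energies and coordinates were computed with the neural network potential OrbMol v2. The measure is gas-phase electronic energy, from the reactant-side minimum.

The step carries a 13.5 kcal/mol reaction energy, from start to end of the path. The calculation yields a 43.2 kcal/mol barrier. The blind guess of 36.0 kcal/mol for the barrier proved 7.2 kcal/mol too low. The barrier rests on a single starting conformer.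

Now the bonds. The bond orders are Wiberg values, by GFN2-xTB. Within the ring, the saddle point shows a bond order of 1.18 for C6-C9 in the transition structure, a bond order of 1.26 for C9-C11 and a bond order of 1.58 for C11-N2. The two ring bonds at C4 show a bond order of 1.22 for N2-C4 and a bond order of 1.51 for C4-N8. The carbonyl position has a bond order of 1.44 for O7-C6. The allyl unit has a bond order of 1.47 for C13-C3 and a bond order of 1.47 for C12-C13.

The new bond carries a bond order of 0.34 for C12-C9. Its geometry appears as C12-C9 measuring 1.55 Å in the path's last minimum and C12-C9 measuring 2.17 Å at the transition state. The forecast of 2.30 Å for C12-C9 turned out 0.13 Å too long.

On the oxygen side, the bond carries a bond order of 0.32 for C3-O7. The optimised structures have C3-O7 of length 1.44 Å in the path's first minimum and C3-O7 measuring 2.06 Å at the transition state. The forecast of 2.15 Å for C3-O7 ended up 0.09 Å too long. The potential approximates ωB97M-V in def2-TZVPD. The energy of the saddle point was lowered by three tenths of a kcal/mol, to agree with DFT on steps of this kind.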